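I start with what is drawn. One molecule is `CC/[CH:2]=[N+:9](/C)[O-:6]`. C2 carries an ethyl group and one hydrogen, and a double bond ties it to N9. N9 carries a methyl group and O6, with a formal plus on N9 and a formal minus on O6. The other molecule is `FC[C:8]#[CH:1]`. C1 carries one hydrogen. C8 carries the fluoromethyl group, and a triple bond joins these two carbons.

The reacting ends are C2 and O6 on one side, C1 and C8 on the other. Two pairings are open. I write one down: `CC/[CH:2]=[N+:9](/C)[O-:6].FC[C:8]#[CH:1]>>CC[C@@H:2]1[N:9](C)[O:6][C:8](CF)=[CH:1]1`. Here C2-C1 forms and O6-C8 forms, and the substituted carbon ends up bonded to oxygen. The product is `CC[C@H]1C=C(CF)ON1C`. Now the other pairing: `CC/[CH:2]=[N+:9](/C)[O-:6].FC[C:8]#[CH:1]>>CC[C@@H:2]1[N:9](C)[O:6][CH:1]=[C:8]1CF`. Here C2-C8 forms and O6-C1 forms, and the substituted carbon ends up bonded to carbon. The product is `CC[C@H]1C(CF)=CON1C`. Each product holds a five-membered ring.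

What would one expect from the structures alone? The forecaster reasoned that the carbon-to-carbon pairing would put the fluoromethyl group next to the ethyl group and, mistakenly, next to the methyl group on nitrogen, which is the same number of bonds away in either pairing. The forecaster thought that this would cost energy in the transition state. The forecaster reasoned that the other pairing would keep those groups apart. It reasoned that O6 would be the more nucleophilic end and that C8 would be slightly more electrophilic through the inductive pull of the fluoromethyl group. The forecaster expected that the substituted carbon at oxygen path would have the lower barrier.

For the energies, unless something else is named, barriers are counted from the separated molecules and given in electronic energy, in the gas phase, at ωB97M-V/def2-TZVP//B3LYP-D3(BJ)/def2-SVP. The blind forecast that the substituted carbon at oxygen path would have the lower barrier does not hold: the barrier in electronic energy above the separated molecules at ωB97M-V/def2-TZVP//B3LYP-D3(BJ)/def2-SVP in the gas phase on the substituted carbon at oxygen path, 10.5 kcal/mol, and that on the substituted carbon at carbon path, 10.7 kcal/mol, are about the same.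

Now I go to the geometry of the two saddle points. By bond order is meant the Wiberg bond order in the IAO basis, by charge the IAO charge, at B3LYP-D3(BJ)/def2-SVP. I take the oxygen-bound path and look at its two new bonds. The optimised structure has lengths of 2.15 Å for C2-C1 and 2.19 Å for O6-C8 at the transition state of the substituted carbon at oxygen path. I turn to the carbon-bound path. Its saddle point has lengths of 2.26 Å for C2-C8 and 2.05 Å for O6-C1 at the transition state of the substituted carbon at carbon path.

I commit on the barriers now. The barrier in electronic energy above the separated molecules at ωB97M-V/def2-TZVP//B3LYP-D3(BJ)/def2-SVP in the gas phase of the substituted carbon at carbon path and that of the substituted carbon at oxygen path lie 0.2 kcal/mol apart, which counts as about the same. The substituted carbon at oxygen path and the substituted carbon at carbon path lie too close to name a winner.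

What do the two saddle points look like along the path? The transition state is early in both paths. I stay with the carbon-bound path for one question, the balance of its two new bonds. At the transition state of the substituted carbon at carbon path, O6-C1 and C2-C8 are about equally far along.

Next I ask where the charge sits at the two saddle points. I begin at C2: the charge on C2 at the transition state of the substituted carbon at oxygen path, -0.02 e, and that at the transition state of the substituted carbon at carbon path, -0.01 e, are about the same. The oxygen end shows -0.45 e on O6 at the transition state of the substituted carbon at oxygen path, beside -0.43 e on O6 at the transition state of the substituted carbon at carbon path. Then I read the two carbons of the former triple bond, one path at a time. The oxygen-bound path shows -0.26 e on C1 at the transition state of the substituted carbon at oxygen path and 0.00 e on C8. The carbon-bound path shows -0.14 e on C8 at the transition state of the substituted carbon at carbon path and -0.15 e on C1.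

I look at a second set of barriers. The barrier in electronic energy above the separated molecules at B3LYP-D3(BJ)/def2-SVP in the gas phase on the substituted carbon at oxygen path, 5.6 kcal/mol, and that on the substituted carbon at carbon path, 5.4 kcal/mol, are about the same.

Then I go on to the two products. The reaction energy in electronic energy between the separate, relaxed molecules of the two sides at ωB97M-V/def2-TZVP//B3LYP-D3(BJ)/def2-SVP in the gas phase on the substituted carbon at oxygen path, -52.0 kcal/mol, and that on the substituted carbon at carbon path, -51.9 kcal/mol, are about the same.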